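`C[C:4]1=[C:7](c2ncco2)[CH2:8][S:1](=O)(=O)[CH2:2]1>>C[C:4]([C:7](c1ncco1)=[CH2:8])=[CH2:2].O=[S:1]=O`

`C[C:4]1=[C:7](F)[CH2:8][S:1](=O)(=O)[CH2:2]1>>C[C:4]([C:7](F)=[CH2:8])=[CH2:2].O=[S:1]=O`

Each of the two reactions drawn here, read from left to right, is a cheletropic loss of sulfur dioxide from a 3-sulfolene to a diene.

What stays the same in the oxazol-2-yl member and the fluoro member is the reacting frame. Each starts as a five-membered ring of one sulfur and four carbons, with two oxygens doubly bonded to the sulfur and one carbon-carbon double bond in the ring. Going round the ring, S1 is joined to the methylene carbon C2, C2 to C4, C4 by the double bond to C7, C7 to the methylene carbon C8, and C8 back to S1. C4 carries a methyl group. As drawn, two bonds break, C8-S1 and C2-S1, and none forms. In the same step C8-C7 rises to a double bond, C4-C2 rises to a double bond, and C7-C4 drops to a single bond.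

The one group that changes sits on C7. The oxazol-2-yl member has an oxazol-2-yl group there, and the fluoro member has a single fluorine atom. That oxazol-2-yl group is a five-membered ring of three carbons, one oxygen and one nitrogen, joined through the carbon between oxygen and nitrogen. C7 is bonded directly to C8, an atom that loses its bond to sulfur, and C7 is itself one of the carbons whose double bond shifts. The products are sulfur dioxide, made of S1 and its two oxygens, and an open-chain diene with methylene ends at C2 and C8.

At 1.0 kcal/mol or less a gap counts as too close to call; electronic energy and the gas phase hold for every barrier here; the geometries come from B3LYP-D3(BJ)/def2-SVP for both levels; either member's barrier starts from the reactant at its lowest located minimum.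

The oxazol-2-yl member's barrier stands at 34.5 kcal/mol and the fluoro member's at 32.0 kcal/mol at M06-2X/def2-TZVP, a gap of 2.5 kcal/mol with the fluoro member as the lower.

At ωB97M-V/def2-TZVP one finds a barrier of 36.9 kcal/mol for the oxazol-2-yl member and of 33.9 kcal/mol for the fluoro member: the fluoro member has the lower one, by 3.0 kcal/mol.

Set against M06-2X/def2-TZVP, ωB97M-V/def2-TZVP moves the oxazol-2-yl member's barrier by +2.4 kcal/mol and the fluoro member's by +1.9 kcal/mol; the gap, the fluoro member's barrier less the oxazol-2-yl member's, goes from -2.5 kcal/mol to -3.0 kcal/mol: a move of 0.5 kcal/mol.

Among 397 counted pairs that 293 reactions of the class form, a barrier's move has a median size of 2.1 kcal/mol, a gap's move one of 0.2 kcal/mol, and eight of ten gaps move by no more than 0.4 kcal/mol; among the 240 pairs with a called gap at M06-2X/def2-TZVP the order is the same at ωB97M-V/def2-TZVP for 227, the other way round for none and too close to call for 13; the count holds this pair too.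

When a further pair of the class is taken up, what the gap is at M06-2X/def2-TZVP serves as the estimate at ωB97M-V/def2-TZVP, and 0.4 kcal/mol is what eight of ten keep within; against a gap's 0.2 kcal/mol, a barrier's own median move is 2.1 kcal/mol: twice as much or more; how true either level is lies outside these numbers.

With 0.5 kcal/mol, the move of this pair's gap lies beyond the 0.4 kcal/mol that eight of ten keep; the order of the two holds, with the fluoro member the lower at M06-2X/def2-TZVP as at ωB97M-V/def2-TZVP.

How often such an estimate holds was counted on some computed cases of the class; for further cases it may hold less often.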